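I begin with the drawing: `O=C1c2n(c(c([CH:5]=[O:8])c2C(=O)C(OC)=C1)C)C.[OH:1][C:11](=O)[C@@H]1CCC[N:7]1[C:4]1=[CH:3]CCCC1>>C1CCC[C@H:3](/[C:4]1=[N+:7]1\CCC[C@H]1[C:11]([O-:1])=O)[C@@H:5]([OH:8])c1c2C(C(=CC(=O)c2n(C)c1C)OC)=O`. C5 is a formyl carbon with O8 on it. It sits on a five-membered ring that holds a ring nitrogen, and the next ring carbon bears a methyl group. C3 is a ring carbon of a six-membered ring, with one hydrogen, and it is double-bonded to C4. C4 carries N7. N7 sits in a five-membered ring, and the ring carbon next to N7 carries a carboxylic acid: C11 with O1 and H1.

I commit to what must change. C5-C3 forms, O8-H1 forms, and H1-O1 breaks. C4-C3 becomes a single bond, N7-C4 rises to a double bond, and C5-O8 drops to a single bond. The product bears a formal plus on N7 and a formal minus on O1.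

In kind, the step is an addition of a proline enamine to an aldehyde.

How high should this be? The forecaster reasoned that the aldehyde is strongly activated. It reasoned that the transferring proton removes the need for a bare alkoxide. The enamine should be a good donor. The forecaster expected attractions at the transition state to offset the climb, and it guessed a saddle point above the isolated molecules.

The forecaster expected the step to give off energy. A carbon-carbon sigma bond in place of a carbonyl pi bond should pay, and the new alcohol should add to that. The charges of the zwitterion should cost energy in the gas phase, and their close contact should recover part of that. Lost conjugation should cost energy too.

Now I need a number. Barriers start from the separate molecules, in gas-phase electronic energy, if nothing else is said. The origin of both geometries and energies is a neural network potential named OrbMol v2.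

The calculation gives the step a 2.3 kcal/mol barrier, in electronic energy, above the separate molecules. The blind forecast of 4.0 kcal/mol for the barrier in electronic energy above the isolated molecules proved 1.7 kcal/mol too high. The barrier comes from one starting conformer.

Next I change the kind of energy. The treatment of low modes after Grimme gives each vibration an entropy between that of a harmonic oscillator and that of a free rotor, the softer the vibration, the closer to the rotor, while zero-point energy and enthalpy stay harmonic. Free energy (298 K, 1 atm, low modes after Grimme) instead of electronic energy lifts the barrier counted from the isolated molecules by 16.2 kcal/mol. That makes an 18.5 kcal/mol barrier, in free energy, above the separate molecules.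

Now the zero of the count. The electronic barrier is 12.9 kcal/mol higher from the complex of the two partners than from the separate molecules. I write that as a 15.2 kcal/mol barrier, in electronic energy, above the complex of the two partners. Beside it stands a 16.1 kcal/mol barrier, in free energy, above the complex of the two partners.

Last, where the step leads. I get a -12.0 kcal/mol reaction energy, in electronic energy, between the isolated, relaxed molecules of both sides. The blind forecast of -8.0 kcal/mol for the reaction energy in electronic energy between the separated, relaxed molecules of both sides ended up 4.0 kcal/mol too high. The calculation also has a 0.9 kcal/mol reaction energy, in electronic energy, from one end of the path to the other (counted from the reactants' complex, not from the separate molecules). The potential approximates ωB97M-V with def2-TZVPD. To agree with DFT on similar steps, the energy of the saddle point was lowered by three tenths of a kcal/mol. Zero-point energy is missing from the electronic energies, and a hydrogen moves in this step.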